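Which bonds have to be made, and which broken, in `CCC[C:7]#[N+:4][S-:1].C[C:5](C)=[N:3]CC#N>>CCC[C:7]1=[N:4][S:1][N:3](CC#N)[C:5]1(C)C`? C7-C5 and S1-N3 are the two new bonds. C5-N3 drops to a single bond. C7-N4, a triple bond as drawn, stands as a double bond in the product. No bond breaks outright. In the product, S1, N3, C5, C7 and N4 make up a five-membered ring; C5 carries two methyl groups, N3 the cyanomethyl group and C7 the propyl chain.

The step drawn here, read from left to right, is a 1,3-dipolar cycloaddition of a nitrile sulfide to an imine. This way round is one of two ways in which these two partners could add; calculation alone does not settle which way such partners take in an experiment.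

Where do the structures behind any energy come from? The saddle point and the minima on both sides were optimised at B3LYP-D3(BJ)/def2-SVP in the gas phase, and every other level named here is a single point on those structures. A barrier means nothing until its terms are named. Unless something else is named, barriers are counted from the separated molecules and given in electronic energy, in the gas phase, at B3LYP-D3(BJ)/def2-SVP.

How high is the barrier at the level that produced the geometry? The calculation finds an 11.1 kcal/mol barrier at B3LYP-D3(BJ)/def2-SVP in the gas phase, in electronic energy, above the separated molecules. What does a change of basis set alone give? On those geometries the calculation returns a 15.5 kcal/mol barrier at B3LYP-D3(BJ)/def2-TZVP//B3LYP-D3(BJ)/def2-SVP in the gas phase, in electronic energy, above the separated molecules. And a change of functional on the original basis set? That level yields a 10.6 kcal/mol barrier at PBE0-D3(BJ)/def2-SVP//B3LYP-D3(BJ)/def2-SVP in the gas phase, in electronic energy, above the separated molecules. Two levels remain, each with its own functional and basis set. One of them shows a 17.2 kcal/mol barrier at M06-2X/6-31G(d)//B3LYP-D3(BJ)/def2-SVP in the gas phase, in electronic energy, above the separated molecules. The other shows a 20.5 kcal/mol barrier at ωB97X-D/def2-TZVP//B3LYP-D3(BJ)/def2-SVP in the gas phase, in electronic energy, above the separated molecules.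

What about the far end of the step, the product against the separate reactants? The level of the geometry has a reaction energy of -26.7 kcal/mol at B3LYP-D3(BJ)/def2-SVP in the gas phase, in electronic energy, between the separate, relaxed molecules of the two sides. With the basis set changed alone, on the same geometries, the calculation shows a reaction energy of -22.8 kcal/mol at B3LYP-D3(BJ)/def2-TZVP//B3LYP-D3(BJ)/def2-SVP in the gas phase, in electronic energy, between the separate, relaxed molecules of the two sides. With the functional changed on the original basis set, the calculation arrives at a reaction energy of -34.6 kcal/mol at PBE0-D3(BJ)/def2-SVP//B3LYP-D3(BJ)/def2-SVP in the gas phase, in electronic energy, between the separate, relaxed molecules of the two sides. The two remaining levels bring a reaction energy of -30.1 kcal/mol at M06-2X/6-31G(d)//B3LYP-D3(BJ)/def2-SVP in the gas phase, in electronic energy, between the separate, relaxed molecules of the two sides, and then a reaction energy of -28.9 kcal/mol at ωB97X-D/def2-TZVP//B3LYP-D3(BJ)/def2-SVP in the gas phase, in electronic energy, between the separate, relaxed molecules of the two sides.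

How large is each gap in the barrier, measured against the level of the geometry? For the basis set, going from B3LYP-D3(BJ)/def2-SVP to B3LYP-D3(BJ)/def2-TZVP//B3LYP-D3(BJ)/def2-SVP, in electronic energy in the gas phase, raises the barrier, counted from the separated molecules, by 4.4 kcal/mol. For the second functional, going from B3LYP-D3(BJ)/def2-SVP to PBE0-D3(BJ)/def2-SVP//B3LYP-D3(BJ)/def2-SVP, in electronic energy in the gas phase, moves the barrier, counted from the separated molecules, by 0.5 kcal/mol: the two values count as about the same. Turning to the levels with both functional and basis set changed, going from B3LYP-D3(BJ)/def2-SVP to M06-2X/6-31G(d)//B3LYP-D3(BJ)/def2-SVP, in electronic energy in the gas phase, raises the barrier, counted from the separated molecules, by 6.1 kcal/mol. For the remaining level, going from B3LYP-D3(BJ)/def2-SVP to ωB97X-D/def2-TZVP//B3LYP-D3(BJ)/def2-SVP, in electronic energy in the gas phase, raises the barrier, counted from the separated molecules, by 9.4 kcal/mol.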